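Read the groups on the reacting atoms straight off the drawing: `O(C[C:3]#[CH:9])c1ccc(cc1-n1nncc1)-c1[nH]c(c(C(O)=O)cn1)=O.C1C([N:4]=[N+:5]=[N-:8])CCCC1>>c1c(-c2ncc(c([nH]2)=O)C(=O)O)ccc(OC[c:3]2[n:8][n:5][n:4](C3CCCCC3)[cH:9]2)c1-n1nncc1`. You see a terminal alkyne in the substrate. C9 carries one hydrogen, and C3 carries a methylene group. That methylene group is tied through an oxygen to a six-membered carbon ring. The same ring bears a triazole on the neighbouring carbon and, further round, a second six-membered ring with a carboxylic acid group on it.

Now the cyclohexyl azide. N4 carries the cyclohexyl ring, N5 is the middle nitrogen with a formal positive charge, and N8 is the terminal nitrogen with a formal negative charge.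

The reaction is a cycloaddition of an azide to a terminal alkyne that gives the 1,4-triazole.

Which bonds have to form? Compare the two sides of the drawing and you can answer at once: C9-N4 forms, and C3-N8 forms. The product carries a new five-membered ring, with the cyclohexyl group on one nitrogen and the methylene group on a carbon.

What stays open? Do the two forming bonds have equal lengths at the saddle point, and how high is the barrier? Both geometries and energies are those of a neural network potential named OrbMol v2. The potential was fitted to ωB97M-V with def2-TZVPD. Energies and geometries both include a correction from a small network trained on like steps at the potential's target DFT level.

Take the lengths. C9-N4 at the saddle point, 2.13 Å, and C3-N8, 2.14 Å, are about the same. For comparison, you have C9-N4 measuring 1.35 Å at the product end, with C3-N8 measuring 1.36 Å at the path's end.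

Next, how far have the bonds changed? Let me define the term: bond orders (Wiberg) and charges are from GFN2-xTB. For the two forming bonds, the computation yields a bond order of 0.26 for C9-N4 at the saddle point, with a bond order of 0.26 for C3-N8.

And the bonds of the reactants? C9-C3 is drawn as a triple bond in the substrate, and N4-N5 and N5-N8 as double bonds in the azide. Here the computed values are a bond order of 2.59 for C9-C3 in the transition state, a bond order of 1.49 for N4-N5 and a bond order of 2.07 for N5-N8.

How high is the climb? One convention comes in here: gas-phase electronic energy is meant, measured from the isolated molecules. The climb comes out as an activation barrier of 17.1 kcal/mol. The path was followed from one starting conformer.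

Where does the step finish? For the whole step, the calculation yields an energy change of -78.3 kcal/mol between the separated, relaxed molecules of both sides.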